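The whole change as drawn is `CS[C:8](=[S:1])[O:4][c:9]1ccc(COC(C)=O)cc1>>CS[C:8]([S:1][c:9]1ccc(COC(C)=O)cc1)=[O:4]`.

What sits on the reacting atoms of the reactant? C8 has three neighbours: the sulfur of a methylsulfanyl group, S1 by a double bond, and O4 by a single bond. S1 is terminal and has C8 as its one neighbour. O4 links C8 to C9, a carbon of a six-membered benzene ring. Each of the two ring carbons next to C9 carries a hydrogen atom. The ring position opposite C9 carries a methylene group, and this methylene is bound to the oxygen of an acetate ester.

How are the reacting atoms arranged? They form an open chain in the order S1, C8, O4, C9, with S1 at one end and C9 at the other.

The step drawn here, read from left to right, is a 1,3 shift of an aryl group from oxygen to sulfur in O-aryl thiono compounds.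

Which bonds between the chain atoms are made and lost? C9-S1 forms between the two ends of the chain, and C9-O4 breaks in the same step. Two bonds at C8 change as well: O4-C8 rises to a double bond, and C8-S1 drops to a single bond.

What is new in the product? A sulfur bridge now joins the ring to the central carbon: S1 bears C8 and C9. O4 has become the terminal atom, with C8 as its one neighbour, and the ring carbon C9 bears sulfur in place of oxygen.

Both barriers start from the reactant at its lowest located minimum; B3LYP-D3(BJ)/def2-SVP is the level of geometries, harmonic frequencies and energies alike; the gas is ideal, 1 atm, 298.15 K; in this class one molecule passes through the saddle point.

Zero-point energy, thermal enthalpy and entropy all change on the way up; the first two changes, and minus the temperature times the third, make the electronic barrier a free energy of activation.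

This step's barrier is 40.0 kcal/mol in electronic energy and 39.1 kcal/mol in free energy: a correction of -0.9 kcal/mol.

A median correction of -1.1 kcal/mol comes from 253 counted steps of the class; the range -1.8 kcal/mol to -0.4 kcal/mol covers four of five; the step told here lies inside that range.

Once 1.1 kcal/mol was taken off, the electronic barrier came within the margin, 0.7 kcal/mol, of the barrier in free energy in at least four of five counted steps; estimate a further step likewise.

What the median correction gives here, 38.9 kcal/mol, misses the computed 39.1 kcal/mol by 0.2 kcal/mol: inside the margin.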